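`C=C/[CH:5]=[N+:3](\C)[CH2-:8].COC[C:4]#[CH:2]>>C=C[C@H:5]1[N:3](C)[CH2:8][CH:2]=[C:4]1COC`

`C=C/[CH:5]=[N+:3](\C)[CH2-:8].c1ccc([C:4]#[CH:2])nc1>>C=C[C@H:5]1[N:3](C)[CH2:8][CH:2]=[C:4]1c1ccccn1`

The two reactions shown share their class: either one, taken from left to right as drawn, is a 1,3-dipolar cycloaddition of an azomethine ylide to an alkyne.

The left-hand side of both members carries the same azomethine ylide: N3 bears a methyl group and a formal positive charge, is doubly bonded to C5, which carries a vinyl group, and is singly bonded to C8, a methylene end with a formal negative charge. Its partner on the left-hand side is a terminal alkyne, with hydrogen on C2, the varied group on C4, and C4-C2 drawn as a triple bond. The right-hand side of each member is one neutral molecule with a five-membered ring of N3, C5, C4, C2 and C8. Two new bonds stand there, C5-C4 and C8-C2, and they close that ring. C5-N3 drops to a single bond, C4-C2 is drawn as a double bond, and the formal charges are gone. In the methoxymethyl member, the group on C4 is joined through its methylene carbon; in the 2-pyridyl member, it is joined through the ring carbon next to the pyridine nitrogen. On the left-hand side this group sits on an alkyne carbon and on the right-hand side on the ring carbon C4: on each side, on an atom whose bonds change.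

One definition serves both members: right-hand side less left-hand side, taken between the separate, relaxed molecules of the two sides; the same structures, those optimised in the gas phase, are used in both media; what is compared throughout is the electronic reaction energy at B3LYP-D3(BJ)/def2-SVP; lower means further towards the negative; at 1.0 kcal/mol or less apart, two reaction energies are too close to call. The methoxymethyl member's reaction energy in the gas phase amounts to -80.2 kcal/mol, the 2-pyridyl member's to -81.5 kcal/mol, so that the 2-pyridyl member lies 1.3 kcal/mol lower. The reaction energies in a conductor-like polarizable continuum model of toluene are -77.4 kcal/mol (the methoxymethyl member) and -78.5 kcal/mol (the 2-pyridyl member); the 2-pyridyl member's reaction energy is the lower of the two, by 1.1 kcal/mol. The difference, the 2-pyridyl member's reaction energy less the methoxymethyl member's, is itself a reaction energy: that of a formal exchange, the 2-pyridyl member's reaction run forwards and the methoxymethyl member's run backwards. From the gas phase to the conductor-like model of toluene, +2.8 kcal/mol is the shift of the methoxymethyl member's reaction energy and +3.0 kcal/mol that of the 2-pyridyl member's; the difference between the two changes by 0.2 kcal/mol, from -1.3 kcal/mol to -1.1 kcal/mol. The count for this class covers 545 pairs built from 374 reactions: the median sizes are 2.3 kcal/mol for the shift of a reaction energy and 0.4 kcal/mol for the change of a difference; in eight pairs out of ten the change stays at 0.8 kcal/mol or less; for the 468 pairs that can be ranked in the gas phase, the ranking in the conductor-like model of toluene is the same in 462, reversed in none and too close to call in 6; this pair was itself counted. For a pair of the class that was not counted, take the difference in the conductor-like model of toluene to be its value in the gas phase: within 0.8 kcal/mol of that value eight times out of ten; in 462 of the 468 ranked pairs the lower member stays the same; the 0.4 kcal/mol of a difference compares with 2.3 kcal/mol for a reaction energy on its own: at least double; whether the continuum model is right in itself, these counts do not say. This pair: a change of 0.2 kcal/mol in the difference, within the 0.8 kcal/mol that covers eight pairs in ten; the 2-pyridyl member stays the lower member, in the gas phase and in the conductor-like model of toluene.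

How often such an estimate holds was counted on some computed cases of the class; for further cases it may hold less often.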